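Study notes on one step. The forecaster had the drawn structures, the bonds that change, the level, the medium and the question asked, and it had no number from the calculation: no energy, no length, no bond order.

The step as drawn: `C[C@@H:1]1[CH:3]=[C:7](c2cccc(C#N)c2)[CH2:6][N:9]=[N:5]1>>C/[CH:1]=[CH:3]/[C:7](c1cccc(C#N)c1)=[CH2:6].[N:9]#[N:5]`

As drawn, from left to right, this step is a retro-Diels-Alder loss of dinitrogen from a 3,6-dihydropyridazine to a diene.

Reading the left side: a six-membered ring runs C1, C3, C7, C6, N9, N5 and back to C1. C1 carries a methyl group and one hydrogen, and it is a stereocentre. C3 carries one hydrogen and is double-bonded to C7. C7 carries the aryl ring, a benzene ring with the cyano group meta to the point of attachment. C6 is a plain methylene. N9 and N5 are joined by a double bond, and each has one carbon neighbour in the ring.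

Reading the right side: two bonds break, C1-N5 and C6-N9, and the ring opens into two molecules. C1-C3 rises to a double bond, drawn trans in the product. C7-C6 rises to a double bond, C3-C7 drops to a single bond, and N9-N5 rises to a triple bond. The aryl ring stays on C7, and the stereocentre at C1 is gone.

The forecaster reasoned that dinitrogen, with its triple bond, should leave with a strong release of energy. It concluded that this release would pull the transition state toward the reactant side, so it should be early. The forecaster argued that the methyl group on C1 could stabilise partial positive or radical character as C1-N5 lengthened. It expected C1-N5 to be the longer of the two breaking bonds at the transition state, with C6-N9 trailing a little. The forecaster assumed that both lengths would be those of an early transition state. For the energy, the forecaster reasoned that the ring would have to distort considerably, so that the step should need mild heating. It reasoned that aryl conjugation in the forming diene should pull the barrier down a touch.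

Now the calculation. Start with the path as a whole: the path has a single stage. The two ring bonds to nitrogen begin with a C1-N5 distance of 1.52 Å at the reactant end of the path and a C6-N9 distance of 1.50 Å. Next in the calculation comes a C1-N5 distance of 1.89 Å at the transition state. The forecast of 2.20 Å for C1-N5 is 0.31 Å longer than the calculated value. The partner bond stands at a C6-N9 distance of 1.76 Å. The forecast of 2.05 Å for C6-N9 is 0.29 Å longer than the calculated value.

Lengths alone leave the bonding open. For that, note that by bond order is meant the Wiberg bond order in the IAO basis, by charge the IAO charge, at B3LYP-D3(BJ)/def2-SVP. The two bonds on their way out carry a C1-N5 bond order of 0.53 at the transition state and a C6-N9 bond order of 0.64. Along the carbon chain the computed structure has a C1-C3 bond order of 1.29, a C7-C6 bond order of 1.22 and a C3-C7 bond order of 1.51. The nitrogen pair stands at an N9-N5 bond order of 2.34.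

How far have the breaking bonds come? C1-N5 has covered 42% of the way to its product bond order, and C6-N9 has covered 33% of the way to its product bond order. On average the two breaking bonds stand at 38% of their change in bond order. The calculation also assigns a synchronicity of 0.88 at the transition state. The blind forecast that the transition state would be early holds: this is an early transition state.

Now the energies. Barriers are counted from the reactant at its lowest located minimum; unless something else is named they are given in enthalpy, in the gas phase, at ωB97M-V/def2-TZVP//B3LYP-D3(BJ)/def2-SVP. Over the whole step the calculation arrives at a reaction energy of -38.1 kcal/mol in enthalpy between the separate, relaxed molecules of the two sides at ωB97M-V/def2-TZVP//B3LYP-D3(BJ)/def2-SVP in the gas phase. Going from the gas phase to the SMD (solvation model based on density) continuum model of toluene at B3LYP-D3(BJ)/def2-SVP, in electronic energy, raises the barrier, counted from the reactant at its lowest located minimum, by 1.3 kcal/mol. Going from the gas phase to the SMD (solvation model based on density) continuum model of acetonitrile at B3LYP-D3(BJ)/def2-SVP, in electronic energy, raises the barrier, counted from the reactant at its lowest located minimum, by 2.5 kcal/mol.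

Last, the climb itself across the methods. Keeping the structures of the saddle point and of the minima on both sides as B3LYP-D3(BJ)/def2-SVP gave them, the barrier in enthalpy above the reactant at its lowest located minimum in the gas phase is 7.2 kcal/mol at B3LYP-D3(BJ)/def2-SVP, 10.9 kcal/mol at PBE0-D3(BJ)/def2-SVP, 9.6 kcal/mol at PBE0-D3(BJ)/def2-TZVP, 11.1 kcal/mol at ωB97X-D/6-311+G(d,p) and 10.5 kcal/mol at ωB97M-V/def2-TZVP. The blind forecast of 29.0 kcal/mol for the barrier in enthalpy above the reactant at its lowest located minimum at ωB97M-V/def2-TZVP//B3LYP-D3(BJ)/def2-SVP in the gas phase lies 18.5 kcal/mol over the calculated value.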